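`CC(=O)/[CH:3]=[N+:1](/C)[O-:4].O=[N+]([O-])/[CH:2]=[CH:6]/C(F)(F)F`

C3 carries an acetyl group and a double bond to N1, and N1 carries a methyl group and the oxygen O4. In the other partner, C2 carries a nitro group, C6 carries a trifluoromethyl group, and the two carbons share a double bond. The drawn reaction is `CC(=O)/[CH:3]=[N+:1](/C)[O-:4].O=[N+]([O-])/[CH:2]=[CH:6]/C(F)(F)F>>CC(=O)[C@H:3]1[N:1](C)[O:4][C@@H:6](C(F)(F)F)[C@@H:2]1[N+](=O)[O-]`.

The step drawn here, read from left to right, is a 1,3-dipolar cycloaddition of a nitrone to an alkene.

The drawing asks for two new bonds, C3-C2 and O4-C6. The product is a five-membered ring.

What might the structures alone promise? The forecaster reasoned that the acetyl group makes the nitrone electron-poor. It reasoned that the nitro and trifluoromethyl groups make the alkene strongly electron-poor as well. Two such partners should match poorly, so the barrier should sit somewhat above that of a plain nitrone adding to an activated alkene. The forecaster expected the reaction to run downhill and the lost conjugation of the nitro and acetyl groups to moderate it.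

How high is the barrier, then? Unless something else is named, an energy here is an electronic energy at ωB97M-V/def2-TZVP on geometries from B3LYP-D3(BJ)/def2-SVP in the gas phase and a barrier is counted from the separated molecules. The calculation gives a 5.0 kcal/mol barrier in electronic energy above the separated molecules at ωB97M-V/def2-TZVP//B3LYP-D3(BJ)/def2-SVP in the gas phase. The blind forecast of 13.5 kcal/mol for the barrier in electronic energy above the separated molecules at ωB97M-V/def2-TZVP//B3LYP-D3(BJ)/def2-SVP in the gas phase proved 8.5 kcal/mol too high.

What does each further kind of energy make of that number? Zero-point energy enters next, as a 5.8 kcal/mol barrier in electronic energy with zero-point energy above the separated molecules at ωB97M-V/def2-TZVP//B3LYP-D3(BJ)/def2-SVP in the gas phase. The enthalpy of activation is the heat taken up at constant pressure in going from the reactants to the saddle point, with vibrational and thermal motion counted in. Its value here is a 5.4 kcal/mol barrier in enthalpy above the separated molecules at ωB97M-V/def2-TZVP//B3LYP-D3(BJ)/def2-SVP in the gas phase. At B3LYP-D3(BJ)/def2-SVP in the gas phase, enthalpy in place of electronic energy moves the barrier, counted from the separated molecules, by 0.4 kcal/mol: the two values count as about the same. Free energy enters as a 19.5 kcal/mol barrier in free energy (harmonic, 1 atm) above the separated molecules at ωB97M-V/def2-TZVP//B3LYP-D3(BJ)/def2-SVP in the gas phase. At B3LYP-D3(BJ)/def2-SVP in the gas phase, free energy (harmonic, 1 atm) in place of electronic energy raises the barrier, counted from the separated molecules, by 14.5 kcal/mol. The treatment of the low modes gives a 20.3 kcal/mol barrier in free energy (low modes after Grimme, 1 atm) above the separated molecules at ωB97M-V/def2-TZVP//B3LYP-D3(BJ)/def2-SVP in the gas phase. A change of standard state gives a 17.6 kcal/mol barrier in free energy (harmonic, 1 M) above the separated molecules at ωB97M-V/def2-TZVP//B3LYP-D3(BJ)/def2-SVP in the gas phase. Both changes at once give an 18.4 kcal/mol barrier in free energy (low modes after Grimme, 1 M) above the separated molecules at ωB97M-V/def2-TZVP//B3LYP-D3(BJ)/def2-SVP in the gas phase.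

From where is the barrier counted? The partners can start as separated molecules or as the complex that they form. Counted from the complex of the two partners the barrier in electronic energy at B3LYP-D3(BJ)/def2-SVP in the gas phase is 10.6 kcal/mol higher than counted from the separated molecules. One caution: in a basis of this size each partner borrows the other's basis functions once the two are close, which lowers the complex and the transition state by a few kcal/mol against the separated molecules (basis-set superposition).

The complex now serves as the zero. From it the calculation has a 12.5 kcal/mol barrier in electronic energy above the complex of the two partners at ωB97M-V/def2-TZVP//B3LYP-D3(BJ)/def2-SVP in the gas phase. The same zero carries a 14.6 kcal/mol barrier in free energy (low modes after Grimme, 1 atm) above the complex of the two partners at ωB97M-V/def2-TZVP//B3LYP-D3(BJ)/def2-SVP in the gas phase.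

Where does the step lead? The two sides differ by a -37.4 kcal/mol reaction energy in electronic energy between the separate, relaxed molecules of the two sides at ωB97M-V/def2-TZVP//B3LYP-D3(BJ)/def2-SVP in the gas phase. The blind forecast of -25.0 kcal/mol for the reaction energy in electronic energy between the separate, relaxed molecules of the two sides at ωB97M-V/def2-TZVP//B3LYP-D3(BJ)/def2-SVP in the gas phase proved 12.4 kcal/mol too high. The path itself shows a -29.7 kcal/mol reaction energy in electronic energy between the minima at the two ends of the path at ωB97M-V/def2-TZVP//B3LYP-D3(BJ)/def2-SVP in the gas phase. The same path also shows a -21.9 kcal/mol reaction energy in electronic energy between the minima at the two ends of the path at B3LYP-D3(BJ)/def2-SVP in the gas phase.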